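`CC[C@H:9]1[C:8](=O)[CH:6]=[C:1]1c1ccccc1`

The reactant has a ring of four carbons. C1 carries the phenyl group and C6 carries one hydrogen. C8 is the carbonyl carbon, and it is bonded to C6 and to C9. C9 carries the ethyl group and one hydrogen, and it closes the ring by its bond to C1. The reaction as drawn is `CC[C@H:9]1[C:8](=O)[CH:6]=[C:1]1c1ccccc1>>CC/[CH:9]=[C:1](/c1ccccc1)[CH:6]=[C:8]=O`.

As drawn, from left to right, this step is an electrocyclic ring opening of a cyclobutenone to a vinylketene.

Reading the two sides against each other settles which bonds change. C8-C9 breaks, C8-C6 rises to a double bond, C1-C9 rises to a double bond, and C6-C1 drops to a single bond. That leaves two open questions: how high is the barrier for this change, and how far does its number differ from level to level?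

The saddle point and the minima on both sides were optimised at B3LYP-D3(BJ)/def2-SVP, and every other level here is a single point on those geometries. Energies are given in electronic energy at B3LYP-D3(BJ)/def2-SVP in the gas phase, unless something else is named, and a barrier is counted from the reactant at its lowest located minimum. For the geometry's own level, the calculation finds a barrier in electronic energy above the reactant at its lowest located minimum at B3LYP-D3(BJ)/def2-SVP in the gas phase that comes to 28.5 kcal/mol.

What do the single points show for this saddle point? The first of them has a barrier in electronic energy above the reactant at its lowest located minimum at B3LYP-D3(BJ)/6-31G(d)//B3LYP-D3(BJ)/def2-SVP in the gas phase that comes to 28.4 kcal/mol. The second, on the same basis set, has a barrier in electronic energy above the reactant at its lowest located minimum at M06-2X/6-31G(d)//B3LYP-D3(BJ)/def2-SVP in the gas phase that comes to 31.8 kcal/mol. The third has a barrier in electronic energy above the reactant at its lowest located minimum at ωB97M-V/def2-TZVP//B3LYP-D3(BJ)/def2-SVP in the gas phase that comes to 31.3 kcal/mol. Two levels remain, and they share one name before the basis set. One of them has a barrier in electronic energy above the reactant at its lowest located minimum at ωB97X-D/def2-SVP//B3LYP-D3(BJ)/def2-SVP in the gas phase that comes to 33.8 kcal/mol. The other has a barrier in electronic energy above the reactant at its lowest located minimum at ωB97X-D/def2-TZVP//B3LYP-D3(BJ)/def2-SVP in the gas phase that comes to 32.2 kcal/mol.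

Now the two ends of the step: what separates the ring from the open chain? The geometry's own level shows a reaction energy in electronic energy between the separate, relaxed molecules of the two sides at B3LYP-D3(BJ)/def2-SVP in the gas phase that comes to 2.0 kcal/mol. The first two single points show a reaction energy in electronic energy between the separate, relaxed molecules of the two sides at B3LYP-D3(BJ)/6-31G(d)//B3LYP-D3(BJ)/def2-SVP in the gas phase that comes to 3.1 kcal/mol and a reaction energy in electronic energy between the separate, relaxed molecules of the two sides at M06-2X/6-31G(d)//B3LYP-D3(BJ)/def2-SVP in the gas phase that comes to 3.8 kcal/mol. The next two show a reaction energy in electronic energy between the separate, relaxed molecules of the two sides at ωB97M-V/def2-TZVP//B3LYP-D3(BJ)/def2-SVP in the gas phase that comes to 3.1 kcal/mol and a reaction energy in electronic energy between the separate, relaxed molecules of the two sides at ωB97X-D/def2-SVP//B3LYP-D3(BJ)/def2-SVP in the gas phase that comes to 6.2 kcal/mol. The last single point shows a reaction energy in electronic energy between the separate, relaxed molecules of the two sides at ωB97X-D/def2-TZVP//B3LYP-D3(BJ)/def2-SVP in the gas phase that comes to 4.1 kcal/mol.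

How far does each single point stand from the geometry's own level on the barrier? The order of levels stays as before. Set against B3LYP-D3(BJ)/def2-SVP, B3LYP-D3(BJ)/6-31G(d)//B3LYP-D3(BJ)/def2-SVP moves the barrier, counted from the reactant at its lowest located minimum, by 0.0 kcal/mol, which counts as about the same, both in electronic energy in the gas phase. For the second single point, set against B3LYP-D3(BJ)/def2-SVP, M06-2X/6-31G(d)//B3LYP-D3(BJ)/def2-SVP raises the barrier, counted from the reactant at its lowest located minimum, by 3.3 kcal/mol, both in electronic energy in the gas phase. For the third, set against B3LYP-D3(BJ)/def2-SVP, ωB97M-V/def2-TZVP//B3LYP-D3(BJ)/def2-SVP raises the barrier, counted from the reactant at its lowest located minimum, by 2.8 kcal/mol, both in electronic energy in the gas phase. The pair with the shared name comes at the end. For its first member, set against B3LYP-D3(BJ)/def2-SVP, ωB97X-D/def2-SVP//B3LYP-D3(BJ)/def2-SVP raises the barrier, counted from the reactant at its lowest located minimum, by 5.4 kcal/mol, both in electronic energy in the gas phase. For its second member, set against B3LYP-D3(BJ)/def2-SVP, ωB97X-D/def2-TZVP//B3LYP-D3(BJ)/def2-SVP raises the barrier, counted from the reactant at its lowest located minimum, by 3.8 kcal/mol, both in electronic energy in the gas phase.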